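Look at the two bonds at stake in `CCC[C:5](CCC)([SiH3:7])[C:8]#[N:9]>>CCC[C:5](CCC)=[C:8]=[N:9][SiH3:7]`: Si7-C5 breaks and, in the same step, Si7-N9 forms. You can read the rest off the drawing. On the left, C5 carries two propyl chains, the silyl group and the cyano carbon C8. On the right, silicon stands on N9, and C5 and C8 are joined by a double bond, with another double bond from C8 to N9. C5, C8 and N9 make a chain of three atoms, and silicon travels from one end of that chain to the other.

As drawn, from left to right, this step is a 1,3 shift of silicon from carbon to nitrogen in alpha-silyl nitriles.

What do you want to know about this step? How high is its saddle point? From which starting point do you count that height? Does the number move when you change the level of theory? And where does the path end?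

Before any number, you need a convention: unless something else is named, an energy here is an electronic energy at ωB97M-V/def2-TZVP on geometries from B3LYP-D3(BJ)/def2-SVP in the gas phase and a barrier is counted from the reactant at its lowest located minimum. How high, then? The saddle point stands at a barrier of 50.5 kcal/mol above the reactant at its lowest located minimum, in electronic energy at ωB97M-V/def2-TZVP//B3LYP-D3(BJ)/def2-SVP in the gas phase.

Is that the only way to count? Take the minimum at the reactant end of the path as your starting point, and the same saddle point comes out at a barrier of 50.0 kcal/mol above the minimum at the reactant end of the path, in electronic energy at ωB97M-V/def2-TZVP//B3LYP-D3(BJ)/def2-SVP in the gas phase.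

Now turn to the level of theory. What does each one give for this saddle point? The barrier in electronic energy above the reactant at its lowest located minimum in the gas phase, always with the saddle point and the minima on both sides as optimised at B3LYP-D3(BJ)/def2-SVP, comes to 51.8 kcal/mol at B3LYP-D3(BJ)/def2-SVP, 52.6 kcal/mol at M06-2X/6-311+G(d,p), 51.5 kcal/mol at M06-2X/6-31G(d), 47.2 kcal/mol at PBE0-D3(BJ)/def2-TZVP and 50.5 kcal/mol at ωB97M-V/def2-TZVP.

How does each compare with the level that made the geometries? With B3LYP-D3(BJ)/def2-SVP as the reference, M06-2X/6-311+G(d,p)//B3LYP-D3(BJ)/def2-SVP moves the barrier, counted from the reactant at its lowest located minimum, by no more than 0.8 kcal/mol, in electronic energy in the gas phase: the two values count as about the same. Stay with the same functional for the next one: with B3LYP-D3(BJ)/def2-SVP as the reference, M06-2X/6-31G(d)//B3LYP-D3(BJ)/def2-SVP moves the barrier, counted from the reactant at its lowest located minimum, by no more than 0.3 kcal/mol, in electronic energy in the gas phase: the two values count as about the same. And the remaining one? With B3LYP-D3(BJ)/def2-SVP as the reference, PBE0-D3(BJ)/def2-TZVP//B3LYP-D3(BJ)/def2-SVP gives a barrier, counted from the reactant at its lowest located minimum, that is 4.6 kcal/mol lower, in electronic energy in the gas phase.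

Where does the step lead?

The path closes with a 6.0 kcal/mol reaction energy between the minima at the two ends of the path, in electronic energy at B3LYP-D3(BJ)/def2-SVP in the gas phase.

The calculation gives an 8.6 kcal/mol reaction energy between the minima at the two ends of the path, in electronic energy at ωB97M-V/def2-TZVP//B3LYP-D3(BJ)/def2-SVP in the gas phase.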